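`CS(=O)(=O)[N:8]=[N+:6]=[N-:4].C[C:5]#[C:3]C(F)F`

One group is all that differs between these two reactions: the methylsulfonyl member carries a methylsulfonyl group on N8, and the trimethylsilyl member carries a trimethylsilyl group on that same nitrogen. The methylsulfonyl member is drawn as `CS(=O)(=O)[N:8]=[N+:6]=[N-:4].C[C:5]#[C:3]C(F)F>>CS(=O)(=O)[n:8]1[n:6][n:4][c:3](C(F)F)[c:5]1C`. The trimethylsilyl member starts from `C[Si](C)(C)[N:8]=[N+:6]=[N-:4]` and meets the same alkyne, `C[C:5]#[C:3]C(F)F`. In the drawings, N8 and N4 are the two ends of the azide chain, with N6 in the middle. On the alkyne, C5 carries the methyl group and C3 the difluoromethyl group. Two bonds form, N8-C5 and N4-C3, and a ring of five atoms closes. The swapped group therefore sits directly on an atom that gains a bond.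

That puts three plain questions on the table. How high is the barrier with each group on N8? Does the new bond at N8 come along differently from the one at the other end of the chain? What happens to the charge on the atoms that are bonding?

The level is ωB97M-V/def2-TZVP//B3LYP-D3(BJ)/def2-SVP in the gas phase, the energies are given in electronic energy and a barrier is counted from the complex of the two partners, unless something else is named. On the barrier itself, from the trimethylsilyl member to the methylsulfonyl member the barrier in electronic energy above the complex of the two partners at ωB97M-V/def2-TZVP//B3LYP-D3(BJ)/def2-SVP in the gas phase goes down by 3.9 kcal/mol, from 27.4 kcal/mol to 23.5 kcal/mol. A second look at the same two barriers comes from the method used for the geometries. There the trimethylsilyl member has a 25.7 kcal/mol barrier in electronic energy above the complex of the two partners at B3LYP-D3(BJ)/def2-SVP in the gas phase for the trimethylsilyl member. The methylsulfonyl member has a 19.9 kcal/mol barrier in electronic energy above the complex of the two partners at B3LYP-D3(BJ)/def2-SVP in the gas phase for the methylsulfonyl member.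

Now to the transition state of each member. Bond orders are Wiberg bond orders in the IAO basis and charges are IAO charges, at B3LYP-D3(BJ)/def2-SVP. The bond to ask about is N8-C5, on the atom that carries the swapped group, and then N4-C3 at the other end of the chain. How far has each come? Seen along the whole path, the transition state is early in both members. Looking at the two new bonds, at the transition state of the trimethylsilyl member, N4-C3 and N8-C5 are about equally far along. Setting the members side by side, the two members are about the same in the share of its change in bond order that N8-C5 has made, the share of its change in bond order that N4-C3 has made and the charge on C3, all at the transition state.

Both paths finish at the ring, with the group still on N8. Where does each one end in energy? The reaction energy in electronic energy between the minima at the two ends of the path at ωB97M-V/def2-TZVP//B3LYP-D3(BJ)/def2-SVP in the gas phase for the trimethylsilyl member, -63.8 kcal/mol, and that for the methylsulfonyl member, -63.1 kcal/mol, are about the same.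

That leaves the charges at the transition state, atom by atom. At N8, the atom carrying the swapped group, the charge on N8 at the transition state of the trimethylsilyl member, -0.44 e, is more positive than that at the transition state of the methylsulfonyl member, -0.48 e. At the other end of the chain, the charge on N4 at the transition state of the methylsulfonyl member, -0.10 e, is more positive than that at the transition state of the trimethylsilyl member, -0.18 e. On the alkyne, C5 is the carbon that bonds to N8, and the charge on C5 at the transition state of the trimethylsilyl member, 0.02 e, is more negative than that at the transition state of the methylsulfonyl member, 0.07 e.

Does the charge on C5 go along with the barrier here?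

In this pair the lower barrier in electronic energy above the complex of the two partners at ωB97M-V/def2-TZVP//B3LYP-D3(BJ)/def2-SVP in the gas phase goes with the more positive charge on C5 at the transition state.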